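What can be read off the drawn structures? The amino member is `N[C:5](=O)[CH2:2][C:3](O)=[O:1]`, the hydroxy member `O=[C:5](O)[CH2:2][C:3](O)=[O:1]`. In both, a methylene carbon, C2, sits between two carbonyl carbons, C3 and C5. C3 bears a hydroxy group and the carbonyl oxygen O1. C5 bears a carbonyl oxygen of its own and one further group, and that group is the one change: an amino group in one member, a hydroxy group in the other.

Which bonds must change? The reaction of the amino member is `N[C:5](=O)[CH2:2][C:3](O)=[O:1]>>N[C:5](=O)[O:1][C:3](O)=[CH2:2]`, and that of the hydroxy member is `O=[C:5](O)[CH2:2][C:3](O)=[O:1]>>O=[C:5](O)[O:1][C:3](O)=[CH2:2]`. C5-O1 forms and C2-C5 breaks. C2-C3 rises to a double bond, and C3-O1 drops to a single bond. The reacting atoms C5, C2, C3 and O1 make a ring of four atoms at the transition state. The varied group sits directly on C5, the atom that gains one bond and gives up another.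

What would one expect from the structures alone? The forecaster pictured the event at C5 as an attack of oxygen on a carbonyl carbon with a poor leaving group. It reasoned that such an attack should be easier when lone-pair donation into that carbonyl is weaker. The forecaster thought that the amino group would donate strongly into the C5 carbonyl and would stabilise the reactant. It expected much of that delocalisation to be given up at the transition state. The hydroxy group was expected to donate less, so C5 should accept the incoming oxygen more willingly. The forecaster concluded that the hydroxy member would have the lower barrier, with a gap of a few units of energy.

How are the energies to be understood? For everything below, the level is B3LYP-D3/TZVP in the gas phase and the energies are given in electronic energy, unless something else is named; a barrier is counted from the reactant as the data set optimised it on its own. The energies are the RGD1 data set's own, at B3LYP-D3/TZVP; the set assigned each saddle point to its reaction with a trained classifier and reports no path followed from any of them at a DFT level; bond orders and charges are ours, at B3LYP-D3(BJ)/def2-SVP on the data set's geometries.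

What does the change do to the barrier? The calculation gives that the barrier in electronic energy at B3LYP-D3/TZVP in the gas phase (above the reactant as the data set optimised it on its own) of the hydroxy member lies 1.8 kcal/mol below that of the amino member. On which member: the blind forecast that the hydroxy member would have the lower barrier holds: the barrier in electronic energy at B3LYP-D3/TZVP in the gas phase (above the reactant as the data set optimised it on its own) for the amino member, 70.9 kcal/mol, is higher than that for the hydroxy member, 69.1 kcal/mol. On the size of the gap: the blind forecast of 3.0 kcal/mol for the gap by which the hydroxy member would lie below the other, both barriers taken in electronic energy at B3LYP-D3/TZVP in the gas phase (above the reactant as the data set optimised it on its own), came out 1.2 kcal/mol too large, which counts as a hit.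

How far have the bonds at C5 come at each transition state? Here by bond order is meant the Wiberg bond order in the IAO basis, at B3LYP-D3(BJ)/def2-SVP on the data set's geometries. The new bond to C5 is the next thing to ask about. The calculation gives that the share of its change in bond order that C5-O1 has made at the transition state of the amino member, 43%, is smaller than that at the transition state of the hydroxy member, 55%. For the bond that C5 gives up, the share of its change in bond order that C2-C5 has made at the transition state of the amino member, 70%, is larger than that at the transition state of the hydroxy member, 60%. Within the amino member, C2-C5 is further along than C5-O1 at the transition state of the amino member.

How evenly do the two bonds change? The calculation finds that the synchronicity at the transition state of the amino member, 0.77, is smaller than that at the transition state of the hydroxy member, 0.95. On the average of the two bonds, the mean share of their change in bond order that the two forming and breaking bonds have made at the transition state of the amino member, 56%, and that at the transition state of the hydroxy member, 57%, are about the same, and the transition state is central in both members.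

Where does each product lie in energy? The calculation gives that the reaction energy in electronic energy at B3LYP-D3/TZVP in the gas phase (between the molecules of the two sides, each as the data set optimised it on its own) for the amino member, 24.2 kcal/mol, is lower than that for the hydroxy member, 25.5 kcal/mol.

Which share of bond change goes with the barrier in this pair?

In this pair the lower barrier in electronic energy at B3LYP-D3/TZVP in the gas phase goes with the larger share of its change in bond order that C5-O1 has made at the transition state.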